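The forecaster could see the structures and the bonds that change, and it could see no number. The step as drawn is `c1coc([CH2:5][OH:3])n1.FC[CH:8]=[O:6]>>c1coc([CH:5]=[O:3])n1.FC[CH2:8][OH:6]`. The step drawn here, read from left to right, is an uncatalysed transfer of two hydrogens from an alcohol to a carbonyl group. Partner A is `[OH:3][CH2:5]c1ncco1`, which bears O3, H5, C5 and H3, and partner B is `[O:6]=[CH:8]CF`, which bears O6 and C8.

What can be read off with certainty? In partner A, C5 is joined to the five-membered ring, to O3 and to H5, and O3 bears H3. In partner B, C8 is double-bonded to O6 and carries the fluoromethyl group. The labels fix the changes: H5 moves from C5 to C8, and H3 moves from O3 to O6. Two bonds form and two break, while C5-O3 rises to a double bond and C8-O6 drops to a single bond. Nothing in the drawing gives a height or a distance, so everything past this point had to be reasoned.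

The forecaster reasoned that H5 could leave C5 only if O3 gave up H3, so both transfers should run in the same step. The forecaster argued that the ring on C5 should ease the departure of H5 as a hydride-like hydrogen. It reasoned that the fluoromethyl group should make C8 a readier acceptor and O6 a weaker base, though the uptake of H5 should weigh more. The forecaster reasoned that no acid, base or metal would be there to polarise the carbonyl group, so the neutral shift of H5 should be costly. It reasoned that drawing two molecules into a tight cycle should add a further cost. The forecaster reasoned that the hydrogen moving between the carbons should stay toward the reactant side, while the proton moving between the oxygens should run ahead. The forecaster concluded that these two tendencies should leave the saddle point central overall. The forecaster expected H5-C5 to be stretched at that point and H3-O6 to be still unsettled.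

Before any height can be judged, the terms have to be fixed. The level is ωB97X-D/def2-SVP//B3LYP-D3(BJ)/def2-SVP in the gas phase, the energies are given in free energy (low modes after Grimme, 1 M) and a barrier is counted from the separated molecules, unless something else is named.

What does the exchange yield from end to end? The balance of the step is a -0.2 kcal/mol reaction energy between the separate, relaxed molecules of the two sides, in free energy (low modes after Grimme, 1 M) at ωB97X-D/def2-SVP//B3LYP-D3(BJ)/def2-SVP in the gas phase. How is the climb built, in terms of distortion and attraction? The 47.4 kcal/mol of electronic energy to distort partner A, the 14.2 kcal/mol of electronic energy to distort partner B and the electronic interaction energy of -43.3 kcal/mol between them add up to the barrier of 18.3 kcal/mol in electronic energy above the separated molecules at B3LYP-D3(BJ)/def2-SVP in the gas phase. Which partner pays for it? The electronic distortion energy of partner A at B3LYP-D3(BJ)/def2-SVP in the gas phase, 47.4 kcal/mol, is larger than that of partner B, 14.2 kcal/mol. What the step must finally pass is a barrier that comes to 33.1 kcal/mol above the separated molecules, in free energy (low modes after Grimme, 1 M) at ωB97X-D/def2-SVP//B3LYP-D3(BJ)/def2-SVP in the gas phase. The blind forecast of 45.0 kcal/mol for the barrier in free energy (low modes after Grimme, 1 M) above the separated molecules at ωB97X-D/def2-SVP//B3LYP-D3(BJ)/def2-SVP in the gas phase was 11.9 kcal/mol too high.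

Next comes the geometry, beginning with the bond that ties H5 to its old carbon. The path runs from H5-C5 at 1.11 Å at the reactant end of the path to H5-C5 at 1.37 Å at the transition state. The forecast of 1.35 Å for H5-C5 was 0.02 Å too short, which counts as a hit. For the new bond on O6 the path offers H3-O6 at 0.97 Å at the product end of the path and H3-O6 at 1.22 Å at the transition state. The forecast of 1.20 Å for H3-O6 was 0.02 Å too short, which counts as a hit. The other two bonds at the saddle point stand at H5-C8 at 1.34 Å and O3-H3 at 1.17 Å.

Lengths of different bonds are hard to compare by eye, so what else must be known? Bond orders and charges can serve. Charges are IAO charges and bond orders are Wiberg bond orders in the IAO basis, at B3LYP-D3(BJ)/def2-SVP. The hydrogen between the carbons has a bond order of 0.47 for H5-C8 at the transition state and a bond order of 0.44 for H5-C5. The hydrogen between the oxygens has a bond order of 0.41 for H3-O6 and a bond order of 0.47 for O3-H3. On these bond orders, the forecast that the proton would run ahead of the hydrogen between the carbons does not hold. The two carbon-oxygen bonds stand at a bond order of 1.30 for C5-O3 and a bond order of 1.33 for C8-O6.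

Does charge pass between the molecules, and which orbital pair lies closer? The gap from the HOMO of partner B to the LUMO of partner A at B3LYP-D3(BJ)/def2-SVP, 7.1 eV, is larger than the gap from the HOMO of partner A to the LUMO of partner B at B3LYP-D3(BJ)/def2-SVP, 5.6 eV. On the charges, partner A has given up 0.22 e of charge at the transition state, and partner B has taken up 0.22 e of charge at the transition state.

One question is left: where on the path does the saddle point lie? The path runs in one stage. Along the path H5-C5 and O3-H3 change together. H5-C5 and H5-C8 are about equally far along at the transition state, and at the transition state, H3-O6 and O3-H3 are about equally far along. The four forming and breaking bonds have made 47% of their change in bond order on average at the transition state, with a synchronicity of 0.95 at the transition state. The blind forecast that the transition state would be central holds: the saddle point is central.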